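What sits on the reacting atoms, and what stands next to them? Read it off the reaction as drawn: `Clc1ccccc1[C@H:3]1C[CH:2]=[CH:5][CH:9]=[CH:7]1>>Clc1ccccc1[C:3]1=[CH:7][CH:9]=[CH:5][CH2:2]C1`. The step drawn here, read from left to right, is a [1,5]-sigmatropic hydrogen shift.

You are looking at a carbon ring of six atoms, and that ring holds two carbon-carbon double bonds joined by one single bond. Now find C3. Beyond its two ring bonds, C3 bears two things: H3 and a benzene ring. What is on that benzene ring? One chlorine atom, on the ring carbon next to the point of attachment. C3 is also a stereocentre as drawn.

What are the neighbours of C3? On one side stands C7, the end of the diene. Walk along from there: C7 is doubly bonded to C9, C9 is singly bonded to C5, and C5 is doubly bonded to C2. Each of these four carbons carries one hydrogen and no other group. On the other side of C3 stands an unlabelled methylene group, and that group closes the ring at C2. So C3 and C2 are both bonded to this methylene group, and you can also reach C2 from C3 through C7, C9 and C5.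

Which bonds change? The H3-C3 bond breaks and the H3-C2 bond forms. In the same step, C7-C9 drops to a single bond, C5-C2 drops to a single bond, C3-C7 rises to a double bond, and C9-C5 rises to a double bond.

And what is new in the product? C3 now bears the chlorophenyl ring and no hydrogen, and it has become an end of the diene, with its double bond to C7. The other double bond joins C9 and C5. C2 is now a methylene group holding the former H3, right beside the unlabelled methylene group, and the product has no stereocentre.

In this class one molecule passes through the saddle point; level, geometries and harmonic frequencies: B3LYP-D3(BJ)/def2-SVP; an ideal gas, 298.15 K, 1 atm; barriers count from the reactant at its lowest located minimum. The Gibbs free energy of activation is the electronic barrier plus the changes in zero-point energy and thermal enthalpy, plus the entropy term, which is minus the temperature times the change in entropy. This reaction's barrier: 40.7 kcal/mol in electronic energy, 37.4 kcal/mol in free energy; the correction is -3.3 kcal/mol. Over 610 counted reactions of the class: a median of -1.9 kcal/mol, -2.9 kcal/mol to -1.1 kcal/mol for four in five; here it lies under that range. A margin of 1.0 kcal/mol around the electronic barrier less 1.9 kcal/mol took in at least four in five of these reactions: keep it for a further reaction. 40.7 kcal/mol less 1.9 kcal/mol leaves 38.8 kcal/mol; computed: 37.4 kcal/mol; the gap, 1.4 kcal/mol, lies outside the margin.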